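`C=[CH:7][N:9](C)C[C:4](N)=[O:2]`

Student: How far does the barrier of this vinyl shift depend on the level at which it is evaluated?

Tutor: Start with the bonds. N9-C4 forms and C7-O2 forms, while N9-C7 breaks. You can read this off the labelled reaction `C=[CH:7][N:9](C)C[C:4](N)=[O:2]>>C=[CH:7][O:2][C@:4]1(N)C[N:9]1C`. In the reactant `C=[CH:7][N:9](C)C[C:4](N)=[O:2]` the amine nitrogen N9 carries the vinyl carbon C7, a methyl group and a methylene group that leads on to the amide carbon C4. In the product `C=[CH:7][O:2][C@:4]1(N)C[N:9]1C` the vinyl group stands on O2, and N9 is bonded to C4, so a three-membered ring of N9, C4 and the methylene carbon has closed. C4-O2 drops to a single bond.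

At the saddle point the reacting atoms N9, C7, O2 and C4 form a ring of four atoms. All of this happens in the same step.

Now to your question, which needs a convention for the energies. Throughout, the level is B3LYP-D3(BJ)/def2-SVP in the gas phase and the energies are given in electronic energy, unless something else is named; a barrier is counted from the minimum at the reactant end of the path. The saddle point and the minima on both sides were optimised at that level, and the other two levels are single points on those geometries. What does leaving out the dispersion term do to the barrier? What does the change to the other level with its triple-zeta basis do?

Take the shifts one level at a time. For the nearest relative of the geometry's own level, set against B3LYP-D3(BJ)/def2-SVP, B3LYP/def2-SVP//B3LYP-D3(BJ)/def2-SVP moves the barrier, counted from the minimum at the reactant end of the path, by 0.6 kcal/mol, which counts as about the same, both in electronic energy in the gas phase. For the remaining level, set against B3LYP-D3(BJ)/def2-SVP, ωB97M-V/def2-TZVP//B3LYP-D3(BJ)/def2-SVP lowers the barrier, counted from the minimum at the reactant end of the path, by 4.9 kcal/mol, both in electronic energy in the gas phase.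

With the shifts in hand, how high is the barrier itself at each level? Going through the levels in the same order, on the geometries optimised at B3LYP-D3(BJ)/def2-SVP, the saddle point's and those of the minima on both sides, the barrier in electronic energy above the minimum at the reactant end of the path in the gas phase comes to 94.8 kcal/mol at B3LYP-D3(BJ)/def2-SVP, 94.2 kcal/mol at B3LYP/def2-SVP and 89.9 kcal/mol at ωB97M-V/def2-TZVP.

How does the product end of the path stand against the reactant end? The geometry's own level yields a 42.2 kcal/mol reaction energy in electronic energy between the minima at the two ends of the path at B3LYP-D3(BJ)/def2-SVP in the gas phase. Next comes a 40.6 kcal/mol reaction energy in electronic energy between the minima at the two ends of the path at B3LYP/def2-SVP//B3LYP-D3(BJ)/def2-SVP in the gas phase. The last single point returns a 37.8 kcal/mol reaction energy in electronic energy between the minima at the two ends of the path at ωB97M-V/def2-TZVP//B3LYP-D3(BJ)/def2-SVP in the gas phase.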